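Bonds to make and break: in `CC(=O)[N:6]=[S@@:1](c1cccc(C#N)c1)[CH2:8][CH:9]=[CH2:7]>>CC(=O)[N:6]([CH2:7][CH:9]=[CH2:8])[S:1]c1cccc(C#N)c1`, C7-N6 forms and C8-S1 breaks.

As drawn, from left to right, this step is a [2,3] rearrangement of an allyl sulfilimine to an N-allyl sulfenamide.

On the left side, S1 carries three groups as drawn: N6 through a sulfur-nitrogen double bond, the methylene carbon C8, and an aromatic ring with a cyano group meta to sulfur. The drawing specifies the configuration at S1. N6 bears an acetyl group, with its carbonyl carbon bonded directly to nitrogen. The allyl chain runs from S1 through C8 and C9 to C7: C8 is a methylene, C9 carries one hydrogen, and C7 is the terminal methylene of the alkene. Note to self: the new bond to nitrogen lands on C7, the alkene end of the chain, and C8 is the carbon that parts from sulfur. Do not mix these two ends up. C7-C9 drops to a single bond and C9-C8 rises to a double bond. On the right side, the alkene therefore stands at the other end of the chain: C8 is the terminal methylene and C7 is the methylene on nitrogen. The sulfur-nitrogen link is drawn single there. N6 has three neighbours in the product: the carbonyl carbon, C7 and S1. S1 has two: N6 and the ring carbon. Neither side is drawn with formal charges.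

Every structure stays as optimised in the gas phase; a solvent model changes the energy alone; barriers are heights above the reactant at its lowest located minimum; one level serves throughout, B3LYP-D3(BJ)/def2-SVP, and the energies are electronic. For this step the calculation gives a barrier of 12.8 kcal/mol in a conductor-like polarizable continuum model of acetonitrile and of 12.1 kcal/mol in the SMD (solvation model based on density) continuum model of acetonitrile: a change of -0.7 kcal/mol. Across the 43 steps counted in this class, the median shift of the barrier is -0.7 kcal/mol; eight of ten lie between -0.8 kcal/mol and -0.4 kcal/mol; this step belongs to those counted and lies within that span. Should a further step of the class come up, to get the barrier in the SMD model of acetonitrile, take 0.7 kcal/mol off the one in the conductor-like model of acetonitrile, plus or minus 0.3 kcal/mol (so far does the span reach from its median); the margin takes up the spread of the shift: how near a continuum model comes to a real solvent is another matter. For the step at hand, 12.8 kcal/mol less 0.7 kcal/mol gives 12.1 kcal/mol, the very value computed in the SMD model of acetonitrile, to the tenth; with nothing taken off the gap would be 0.7 kcal/mol. On the same geometries the more reliable ωB97M-V/def2-TZVP puts this step's gas-phase barrier 10.0 kcal/mol higher than B3LYP-D3(BJ)/def2-SVP does.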